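`C[O:3][C:7]1(C)C[O:1][CH2:9]1`

A methoxy group, attached through O3, and a methyl group sit on C7 in `C[O:3][C:7]1(C)C[O:1][CH2:9]1>>C[O:3][CH2:9][C:7]1(C)C[O:1]1`, and the methylene carbon C9 stands next to C7 in a four-membered ring. Two carbon-oxygen bonds form and two carbon-oxygen bonds break: this pattern the step shares with the other members of its class, steps that start from one molecule, all from two public data sets, all recomputed alike. The sorting looks at the changing bonds and at which of them share an atom, at nothing beyond in the molecule; the members hold up to 9 non-hydrogen atoms.

What is the starting molecule? It is an oxetane. Its ring runs from C7 to C9, on to the ring oxygen O1, through an unlabelled methylene carbon and back to C7. C9 carries two hydrogens, and O3 carries a methyl group besides its link to C7.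

Which bonds change? C7-O3 breaks. C9-O1 breaks, and the oxetane ring opens. C9-O3 forms, and C7-O1 forms. At the saddle point the reacting atoms form a ring of four atoms.

What is new in the product? It holds a three-membered ring, an epoxide made of C7, O1 and the unlabelled methylene carbon. C7 now bears O1, that methylene carbon, the methyl group and C9. C9 now bears the methoxy group through O3.

Geometries from B3LYP-D3(BJ)/def2-SVP; on them electronic energies in the gas phase, barriers from the minimum at the reactant end of the path. 76.5 kcal/mol at B3LYP-D3(BJ)/def2-SVP, 80.1 kcal/mol at ωB97M-V/def2-TZVP: this step's barrier moves by +3.6 kcal/mol between the two. Over 127 steps of the class, computed alike, that change has a median of +3.4 kcal/mol; its middle eight tenths run from +0.9 kcal/mol to +5.3 kcal/mol: this step lies inside that span. For a next step of this class computed alike, add the class's median to its barrier at B3LYP-D3(BJ)/def2-SVP and allow 2.5 kcal/mol either way for the barrier at ωB97M-V/def2-TZVP: it held in eight of ten or more of these steps. If nothing is added, this step's barrier at B3LYP-D3(BJ)/def2-SVP is 3.6 kcal/mol off the one at ωB97M-V/def2-TZVP; the sum with the median, 79.9 kcal/mol, is 0.2 kcal/mol off, within the allowance. This step is itself among the 127 steps counted.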